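`CC[N:3](C)[O:2][CH:9](C)C`

An ethyl group and a methyl group sit on N3, and an isopropyl group sits on O2, in the step `CC[N:3](C)[O:2][CH:9](C)C>>CC[N+:3](C)([O-:2])[CH:9](C)C`. In this step, as in every member of its class, a carbon-nitrogen bond forms and a carbon-oxygen bond breaks; the members are steps that start from one molecule, all from two public data sets and recomputed here. For the class it counts which bonds change and which of them share an atom, nothing else in the molecule; no member has more than 10 non-hydrogen atoms. The reactant is an open-chain alkoxyamine of eight non-hydrogen atoms, six of them carbon, with no formal charge on any atom. N3 has three single bonds: to the methylene end of the ethyl group, to the methyl carbon and to O2. O2 is divalent and links N3 to C9. C9 is the secondary carbon of the isopropyl group: it carries one hydrogen and two methyl groups besides O2. C9, O2 and N3 form a chain of three atoms, with O2 in the middle. Two bonds change, and C9 is the atom they share: C9-O2 breaks and C9-N3 forms. The new bond joins the two ends of that chain. The product is an amine oxide, in which N3 bears the ethyl, methyl and isopropyl groups and O2, with a formal positive charge, while O2 is bonded to N3 alone and bears a formal negative charge. The two barriers are taken from the minimum at the reactant end of the path; one level serves throughout, B3LYP-D3(BJ)/def2-SVP in the gas phase, for geometries and harmonic frequencies too; in this class one molecule passes through the saddle point. No vibration is ever at rest; what all of them keep at absolute zero is the zero-point energy, and its change enters the barrier. This step's barrier is 73.2 kcal/mol in electronic energy and 71.5 kcal/mol with zero-point energy: a correction of -1.7 kcal/mol. 111 steps counted for the class: a median correction of -1.9 kcal/mol, four in five between -2.2 kcal/mol and -1.4 kcal/mol; this step's correction lies inside that range. Taking 1.9 kcal/mol off the electronic barrier of each of these steps gave the one with zero-point energy to within 0.5 kcal/mol in at least four cases in five: the margin to keep. What the median correction gives here, 71.3 kcal/mol, misses the computed 71.5 kcal/mol by 0.2 kcal/mol: inside the margin.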